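How far along its path does the saddle point of this step lie, and does that go with the other steps of its class?

Let us begin with what the drawing itself shows: `CC[C:7](C)=[N+:9]=[N-:2].C[C:1]#[C:3]C(F)(F)F>>CC[C@@:7]1(C)[N:9]=[N:2][C:1](C)=[C:3]1C(F)(F)F`. The molecule on the left, `CC[C:7](C)=[N+:9]=[N-:2]`, has a chain of three atoms at its reacting end: C7, N9 and N2. C7 bears two carbon groups, a methyl group and an ethyl group, and no hydrogen. N9 carries the formal plus charge and N2 the formal minus charge, and neither nitrogen bears any further group. The molecule beside it, `C[C:1]#[C:3]C(F)(F)F`, has two reacting carbons, C1 and C3, joined by a triple bond. C1 bears a methyl group and C3 a trifluoromethyl group, so the two ends of the triple bond carry different groups. The three fluorines stand on the carbon attached to C3, one atom away from the reacting atom. Neither C1 nor C3 bears a hydrogen.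

As drawn, from left to right, this step is a 1,3-dipolar cycloaddition of a diazo compound to an alkyne.

Now read across the arrow. The product, `CC[C@@:7]1(C)[N:9]=[N:2][C:1](C)=[C:3]1C(F)(F)F`, holds every heavy atom of both molecules, and no atom leaves. Two bonds form, and both are new links between the two molecules: C7-C3 forms at one end and N2-C1 forms at the other. No bond breaks in this step. C7-N9 drops to a single bond. C3-C1 drops to a double bond. N9-N2 is drawn double on both sides of the arrow. The formal charges on N9 and N2 are gone from the product as drawn. C7 carries four different groups there: the methyl group, the ethyl group, N9 and C3. C1 keeps its methyl group and C3 keeps its trifluoromethyl group. The product as drawn holds a ring of five members: C7, N9, N2, C1 and C3.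

At the saddle point the reacting atoms form a ring of five atoms. The two bonds to watch along the path are C7-C3 and N2-C1.

At B3LYP-D3(BJ)/def2-SVP in the gas phase: electronic energies, counted from the complex of the two partners; a bond's progress is the share made of its change in Wiberg bond order between the path's two ends. 11.6 kcal/mol is the barrier, -52.7 kcal/mol the reaction energy. The saddle point in numbers: C7-C3 2.36 Å (bond order 0.24) and N2-C1 2.31 Å (bond order 0.24). There the two forming bonds have come 23% of their way on the mean; in its class, 233 steps computed alike, the median is 27% and eight of ten lie between 23% and 30%: this step lies at the lower edge of that span. These steps split at their median reaction energy, -44.0 kcal/mol: the more downhill half has its saddle points at a median of 25%, the other half at 28%: in this class the bonds have come less far at the saddle points of the more downhill steps; this step is of the more downhill half. Beside two other classes computed alike, from the most downhill on, each with its median reaction energy and the median of how far the bonds have come at its saddle points: this step's own class, 233 steps: -44.0 kcal/mol, 27%; 342 steps of the kind a [2+2] cycloaddition of a ketene with a carbonyl compound to a beta-lactone: -30.7 kcal/mol, 34%; 44 steps of the kind a loss of carbon dioxide from a 1,3,4-oxathiazol-2-one to a nitrile sulfide: +8.6 kcal/mol, 62%.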